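`[H]/N=[C:8](/[NH:5][C:7](=C)C)[NH:6]N`

Reading the drawing: C8 carries three nitrogens, namely an imino group, N5 and N6; N5 bears the isopropenyl group through its carbon C7, and N6 bears an amino group: `[H]/N=[C:8](/[NH:5][C:7](=C)C)[NH:6]N>>C=[C:7](C)[NH:6]N.N=[C:8]=[NH:5]`. This step is classed by the bonds that change in it: a carbon-nitrogen bond forms, two carbon-nitrogen bonds break and a carbon-nitrogen single bond becomes a double bond; the other members are steps that start from one molecule, taken from a public data set and computed anew, that share this pattern. In the steps of one class the same bonds change and the same ones share an atom; the members have at most 10 non-hydrogen atoms.

The reactant is an open-chain aminoguanidine: C8 has a double bond to the imino nitrogen and single bonds to N5 and N6, each of which holds one hydrogen. C7 is an alkene carbon, with a methyl group and a double bond to a terminal methylene. In the reactant N5 links the two carbons C7 and C8, while N6 is bonded to C8 and to the amino nitrogen and has no bond to C7. N5-C7 breaks and N6-C7 forms. N6-C8 breaks as well, and N5-C8 rises to a double bond. At the saddle point the reacting atoms C7, N5, C8 and N6 form a ring of four atoms. The products are the hydrazine `C=[C:7](C)[NH:6]N`, with its new bond from N6 to C7, and the carbodiimide `N=[C:8]=[NH:5]`, where C8 bears double bonds to N5 and the imino nitrogen, and N5 now bears C8 and its hydrogen alone.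

Both barriers count from the minimum at the reactant end of the path, at B3LYP-D3(BJ)/def2-SVP, with geometries and harmonic frequencies of that level, as an ideal gas at 298.15 K and 1 atm; in this class one molecule passes through the saddle point. A free energy of activation holds more than the electronic barrier: the changes in zero-point energy and thermal enthalpy, and the entropy change times minus the temperature. This step's barrier is 70.9 kcal/mol in electronic energy and 69.8 kcal/mol in free energy: a correction of -1.1 kcal/mol. Over 156 counted steps of the class: a median correction of -1.9 kcal/mol, -3.6 kcal/mol to -0.6 kcal/mol for four in five; this step's correction lies inside that range. With 1.9 kcal/mol taken off, the electronic barrier met the barrier in free energy within 1.7 kcal/mol in at least four of five counted steps; the same serves for a further step of the class. Applied here the rule yields 69.0 kcal/mol, the calculation 69.8 kcal/mol; that leaves 0.8 kcal/mol, which is inside the margin.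

How often such an estimate holds was counted on some computed cases of the class; for further cases it may hold less often.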